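`CC(C)C[C:3](=[CH2:1])[CH2:2][N+:6](C)(C)[O-:9]`

Note to self: the drawing comes first. Two methyl groups sit on N6 and an isobutyl group sits on C3 in this step: `CC(C)C[C:3](=[CH2:1])[CH2:2][N+:6](C)(C)[O-:9]>>CC(C)C[C:3]([CH2:1][O:9][N:6](C)C)=[CH2:2]`. As drawn, from left to right, this step is a [2,3]-Meisenheimer rearrangement of an allylic amine oxide.

Left side: one molecule, `[CH2:1]=[C:3](CC(C)C)[CH2:2][N+:6](C)(C)[O-:9]`, carrying two formal charges, plus on N6 and minus on O9, on two atoms bonded to each other. The three carbons of the allyl unit are C1, C3 and C2, with C3 in the middle and the double bond drawn between C1 and C3. C2 is the methylene end that holds N6, and C1 is the bare methylene end. Apart from N6 on C2, those two ends carry only hydrogens.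

Right side: again one molecule, `[CH2:2]=[C:3]([CH2:1][O:9][N:6](C)C)CC(C)C`, a hydroxylamine ether with no formal charges anywhere. New here is C1-O9, a carbon-oxygen bond, joining the oxygen to the end of the allyl unit that held no heteroatom on the left. O9 now stands between C1 and N6. Gone is C2-N6, the carbon-nitrogen bond. C1-C3 drops to a single bond, and C3-C2 rises to a double bond, which leaves C2 as the bare methylene end of the product.

A reaction energy here is the product side's energy less the reactant side's, taken between the reactant and the product, each at its lowest located minimum; the class is one in which one molecule becomes another; everything here is at B3LYP-D3(BJ)/def2-SVP in the gas phase, the geometries and harmonic frequencies too; free energies are for ideal gases at 298.15 K, each species at 1 atm; the entropy term of a correction is minus that temperature times the change of entropy, so a loss of entropy gives it a plus sign. In electronic energy the reaction energy is -14.1 kcal/mol, in free energy -17.0 kcal/mol: this step's correction comes to -2.9 kcal/mol. This correction is made of -0.4 kcal/mol in zero-point energy and thermal enthalpy and -2.5 kcal/mol in the entropy term. Class aside, over 17,607 computed steps in which one molecule becomes another, none larger than 26 non-hydrogen atoms, +0.1 kcal/mol is the median correction, and from -1.6 kcal/mol to +3.1 kcal/mol lie four in five; so the rule by the count of molecules reads, for a step of no known class: its electronic reaction energy unchanged, with 3.0 kcal/mol as the margin. Counting this class alone, 91 steps give a median correction of -1.8 kcal/mol, four in five between -2.5 kcal/mol and -1.0 kcal/mol; this step's own correction lies under that range. The class's rule gives a further step's reaction energy in free energy as its electronic reaction energy less 1.8 kcal/mol, and its margin is 0.8 kcal/mol (that range's widest reach from the median: at least four in five of the counted corrections are inside that margin); what the margin covers is the correction's spread, not the error of a reaction energy. Here the rule by the count of molecules leaves -14.1 kcal/mol as it stands, and the calculation gives -17.0 kcal/mol: a gap of 2.9 kcal/mol, inside that rule's margin of 3.0 kcal/mol. With the class known, -14.1 kcal/mol less 1.8 kcal/mol comes to -15.9 kcal/mol, which leaves 1.1 kcal/mol to the computed -17.0 kcal/mol, outside the class's margin of 0.8 kcal/mol; of the two the class's rule lands nearer.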